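Start with the drawing: `COC(=O)C[C:4]#[N+:7][CH-:9][C:3](OC)=[O:2]>>COC(=O)C[c:4]1[o:2][c:3](OC)[cH:9][n:7]1`. On the left, N7 carries a formal plus charge and a triple bond to C4. Its other neighbour, C9, carries a formal minus charge and one hydrogen. C9 is joined to C3, the carbonyl carbon of a methyl ester, and O2 is the carbonyl oxygen of that ester. C4 carries a methylene group, and that methylene leads on to a second methyl ester group, which stays untouched in the drawing. As drawn, from left to right, this step is a ring closure of a C-acyl nitrile ylide to an oxazole.

The product has a five-membered ring with two substituents, a methoxy group and the methylene ester. Reading the labels across the arrow, C4-O2 forms and no drawn bond breaks. C3-O2 drops to a single bond, C4-N7 drops from a triple to a double bond, and C9-C3 gains double-bond character.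

By bond order is meant the Wiberg bond order in the IAO basis, by charge the IAO charge, at B3LYP-D3(BJ)/def2-SVP. What does the molecule look like at the top of the path? How close has O2 come to C4 there? How much of the carbonyl double bond is left, and what has happened to the triple bond at N7?

The optimised saddle point has C4-O2 measuring 2.16 Å at the transition state, and the finished ring has C4-O2 measuring 1.37 Å at the product end of the path. Turning to bond orders, the saddle point has C4-O2 with a bond order of 0.27 at the transition state. C4-O2 stands at 23% of its change in bond order. Around the forming ring, the same structure has C3-O2 with a bond order of 1.53, C9-C3 with a bond order of 1.18 and C4-N7 with a bond order of 1.98. This is an early transition state. Along the path the bonds change in one stage.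

As O2 closes on C4, what happens to the charges on these two atoms? The calculation has a charge of 0.04 e on C4 at the reactant end of the path and a charge of 0.14 e on C4 at the transition state. For the oxygen, it has a charge of -0.49 e on O2 at the reactant end of the path and a charge of -0.48 e on O2 at the transition state.

How high is the climb to this saddle point? The setting, unless another is named: free energy (low modes after Grimme, 1 atm), ωB97M-V/def2-TZVP//B3LYP-D3(BJ)/def2-SVP, the gas phase, with a barrier measured from the minimum at the reactant end of the path. For this ring closure, the calculation arrives at a 5.9 kcal/mol barrier in free energy (low modes after Grimme, 1 atm) above the minimum at the reactant end of the path at ωB97M-V/def2-TZVP//B3LYP-D3(BJ)/def2-SVP in the gas phase. Does a continuum around the molecule move the barrier? At B3LYP-D3(BJ)/def2-SVP, in electronic energy, the SMD (solvation model based on density) continuum model of acetonitrile in place of the gas phase moves the barrier, counted from the reactant at its lowest located minimum, by 0.5 kcal/mol: the two values count as about the same. And where does the step end? The closed ring comes with a reaction energy that comes to -27.7 kcal/mol in free energy (low modes after Grimme, 1 atm) between the minima at the two ends of the path at ωB97M-V/def2-TZVP//B3LYP-D3(BJ)/def2-SVP in the gas phase.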